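`Cc1cccc([C:1]#[N+:8][S-:9])c1.OC[C:7]#[CH:4]`

Which bonds have to be made, and which have to change, among C1, N8, S9, C4 and C7 in `Cc1cccc([C:1]#[N+:8][S-:9])c1.OC[C:7]#[CH:4]>>Cc1cccc(-[c:1]2[n:8][s:9][cH:4][c:7]2CO)c1`?

As drawn, from left to right, this step is a 1,3-dipolar cycloaddition of a nitrile sulfide to an alkyne.

Two bonds form: C1-C7 and S9-C4. Each joins an atom of the nitrile sulfide to an atom of the alkyne. The step breaks no bond as drawn, and no atom departs. C1-N8 is drawn as a triple bond in the reactant and as a ring bond in the product. C7-C4 likewise is a triple bond in the alkyne and a ring bond in the product.

What does the first molecule bring? Its atoms run in a chain: C1, then N8, then S9. Formal charges stand on two of them, plus on N8 and minus on S9. The chain's two outer atoms, C1 and S9, are the ones that take up the new bonds.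

What does the second molecule bring? It is a small alkyne of three carbons with an alcohol oxygen. C4 is the terminal alkyne carbon, and C7 is the internal one.

Which groups sit at the reacting atoms? C1 bears a benzene ring, and that ring carries a methyl group meta to the ring carbon bonded to C1. S9 and N8 bear no substituent. C4 bears one hydrogen. C7 bears a hydroxymethyl group, whose oxygen stands on the methylene carbon and so is one carbon away from C7.

Which way round do the partners join? As drawn, the aryl-bearing C1 meets the hydroxymethyl-bearing C7, and S9 meets the hydrogen-bearing C4.

What comes out? The product is a neutral molecule, and it is drawn with a five-membered ring that holds sulfur and nitrogen side by side. Going round that ring from C1, the atoms are N8, S9, C4 and C7, and C7 closes back onto C1. The aryl group on C1 and the hydroxymethyl group on C7 therefore stand on neighbouring ring atoms, and C4 keeps its hydrogen beside S9.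

Counted from the complex of the two partners, the energies are electronic, at B3LYP-D3(BJ)/def2-SVP in the gas phase; how far a bond has come is measured by the share made of its change in Wiberg bond order from end to end of the path. The step has a barrier of 18.5 kcal/mol and a reaction energy of -68.3 kcal/mol. At the saddle point C1-C7 measures 2.33 Å (bond order 0.22) and S9-C4 measures 2.65 Å (bond order 0.26).

20%: so far, on the mean, the two forming bonds have come at the saddle point; over 205 steps of the class, computed alike, the median is 18%, and the middle eight tenths run from 16% to 20%: this step lies at the upper edge of that span, within a point of its end. Up to a reaction energy of -75.4 kcal/mol, their median, these steps make up the more downhill half, with saddle points at a median of 17%; the other half at 19%: in this class the bonds have come less far at the saddle points of the more downhill steps; this step is of the less downhill half. The 87 classes computed alike, cut in three by their median reaction energies: in the most downhill third (-107.9 kcal/mol to -31.5 kcal/mol) the classes' saddle points lie at a median of 27%, in the middle third at 39%, in the third at the uphill end (-9.5 kcal/mol to +39.7 kcal/mol) at 51%; this step's class, at -75.4 kcal/mol, is of the first third; for related steps textbooks know this direction, the more downhill the earlier the saddle point, as the Hammond postulate. In this step's class the bonds have come within 2 points of the class's median in eight of ten or more of the steps: so much to allow for on a next step of the class; less far the more downhill that next step is. B3LYP-D3(BJ)/def2-SVP puts this step's reaction energy too high: on the same geometries ωB97M-V/def2-TZVP gives -78.0 kcal/mol. At ωB97M-V/def2-TZVP the median reaction energy for this step's class would be about -83 kcal/mol in place of -75.4 kcal/mol.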